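`CC(C)(C1CCC1)[C:6]1([Cl:5])[N:8]=[N:3]1`

Exam question: what does it take for C6 to part from both ring nitrogens of this diazirine, and how high is the barrier on the way there?

The step as drawn is `CC(C)(C1CCC1)[C:6]1([Cl:5])[N:8]=[N:3]1>>CC(C)(C1CCC1)[C:6][Cl:5].[N:8]#[N:3]`.

As drawn, from left to right, this step is a loss of dinitrogen from a diazirine to a carbene.

The reactant holds two rings, one of three members and one of four. The diazirine ring consists of C6, N8 and N3, with a double bond between N8 and N3. C6 bears Cl5 and a quaternary carbon, and that quaternary carbon carries two methyl groups and the cyclobutyl ring. Reading across the arrow, C6-N8 and C6-N3 break, and no new bond to another atom forms. N8 and N3 leave as dinitrogen with a triple bond between them, while C6 stays with Cl5 and the quaternary carbon as a carbene centre. Three questions remain open. How long are the two breaking bonds at the transition state, how far has each changed there, and does C6 take up charge on the way?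

Start with distance. The reactant has a C6-N8 distance of 1.45 Å at the reactant end of the path and a C6-N3 distance of 1.45 Å. The optimised saddle point, with a single imaginary frequency of 491i cm-1, has lengths of 1.77 Å for C6-N8 and 2.07 Å for C6-N3 at the transition state.

Now the bonding. Charges are IAO charges and bond orders are Wiberg bond orders in the IAO basis, at B3LYP-D3(BJ)/def2-SVP. In these terms the saddle point shows a bond order of 0.63 for C6-N8 at the transition state and a bond order of 0.51 for C6-N3. What share of the road has each bond covered? C6-N8 has made 35% of its change in bond order, and C6-N3 has made 48% of its change in bond order. On average the two breaking bonds stand at 42% of their change in bond order, and the calculation assigns the step a synchronicity of 0.85 at the transition state. Where does this place the saddle point on the path? The transition state is central. How many stages does the path have? Along the path the bonds change in one stage.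

On the charge question, the calculation has C6 with a charge of 0.15 e at the reactant end of the path, and next to it stands C6 with a charge of -0.06 e at the transition state.

What remains is the energy. For this, what follows is electronic energy at PBE0-D3(BJ)/def2-TZVP on geometries from B3LYP-D3(BJ)/def2-SVP in the gas phase, with each barrier counted from the minimum at the reactant end of the path, wherever nothing else is named. The climb to the saddle point comes out as a barrier that comes to 36.9 kcal/mol in electronic energy above the minimum at the reactant end of the path at PBE0-D3(BJ)/def2-TZVP//B3LYP-D3(BJ)/def2-SVP in the gas phase. The step ends with a 16.2 kcal/mol reaction energy in electronic energy between the minima at the two ends of the path at PBE0-D3(BJ)/def2-TZVP//B3LYP-D3(BJ)/def2-SVP in the gas phase. PBE0-D3(BJ)/def2-TZVP puts this step's reaction energy too high: on the same geometries ωB97M-V/def2-TZVP gives +8.7 kcal/mol.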